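Notes to self on what a barrier number means for this cycloaddition. Start with the drawings. The diene is `[CH2:5]=[CH:8]/[CH:4]=[CH:9]/Br`: a bromine sits on C9, and the other terminus, C5, is a plain methylene end. The dienophile is `[CH2:1]=[CH:2]C(=O)N(C)C`: the dimethylamide group hangs on C2, and C1 is an unsubstituted methylene end. C5-C1 forms and C9-C2 forms, so the two substituted carbons end up as neighbours in the product `CN(C)C(=O)[C@H:2]1[CH2:1][CH2:5][CH:8]=[CH:4][C@@H:9]1Br`. In between, C8-C4 rises to a double bond, while C5-C8, C4-C9 and C1-C2 drop to single bonds. The reacting atoms make a ring of six atoms at the transition state, which is the exo one, with the amide carbonyl s-cis to the C1-C2 double bond.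

What would one say without numbers? The forecaster reasoned that the nitrogen lone pair feeds into the amide carbonyl, so that the alkene should be only weakly polarised. It thought the bromine would do next to nothing to bring the frontier orbitals of the partners closer. The forecaster concluded that the barrier should be that of a weakly activated, thermally demanding cycloaddition. For the reaction energy, the forecaster argued that trading two pi bonds for two sigma bonds in a new ring should release a lot of energy, and that the substituents would hardly change this.

Convention before any energy: barriers are counted from the separated molecules; unless something else is named they are given in electronic energy, in the gas phase, at ωB97M-V/def2-TZVP//B3LYP-D3(BJ)/def2-SVP. For the saddle point the calculation gives a 14.2 kcal/mol barrier in electronic energy above the separated molecules at ωB97M-V/def2-TZVP//B3LYP-D3(BJ)/def2-SVP in the gas phase. On the height of the climb, the blind forecast of 21.5 kcal/mol for the barrier in electronic energy above the separated molecules at ωB97M-V/def2-TZVP//B3LYP-D3(BJ)/def2-SVP in the gas phase was 7.3 kcal/mol too high. The overall change is a reaction energy in electronic energy between the separate, relaxed molecules of the two sides at ωB97M-V/def2-TZVP//B3LYP-D3(BJ)/def2-SVP in the gas phase that comes to -50.4 kcal/mol. The blind forecast of -40.0 kcal/mol for the reaction energy in electronic energy between the separate, relaxed molecules of the two sides at ωB97M-V/def2-TZVP//B3LYP-D3(BJ)/def2-SVP in the gas phase was 10.4 kcal/mol too high.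

Now the starting point of the count. The two partners form a complex, and the same saddle point then stands as a 19.4 kcal/mol barrier in electronic energy above the complex of the two partners at ωB97M-V/def2-TZVP//B3LYP-D3(BJ)/def2-SVP in the gas phase. At the geometry's own level, counted from the complex of the two partners the barrier in electronic energy at B3LYP-D3(BJ)/def2-SVP in the gas phase is 7.5 kcal/mol higher than counted from the separated molecules. The depth of the complex is no sharp number here: in a double-zeta basis close partners borrow each other's basis functions, and that lowers both the complex and the transition state by a few kcal/mol against the separated molecules.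

Then the level of theory, same geometries throughout: the barrier in electronic energy above the separated molecules in the gas phase, always with the saddle point and the minima on both sides as optimised at B3LYP-D3(BJ)/def2-SVP, comes to 6.9 kcal/mol at B3LYP-D3(BJ)/def2-SVP, 11.2 kcal/mol at B3LYP-D3(BJ)/def2-TZVP, 8.3 kcal/mol at PBE0-D3(BJ)/def2-TZVP, 11.5 kcal/mol at ωB97X-D/def2-SVP and 14.2 kcal/mol at ωB97M-V/def2-TZVP. As shifts, for quick reference: set against B3LYP-D3(BJ)/def2-SVP, B3LYP-D3(BJ)/def2-TZVP//B3LYP-D3(BJ)/def2-SVP raises the barrier, counted from the separated molecules, by 4.3 kcal/mol, both in electronic energy in the gas phase. With the other hybrid functional, set against B3LYP-D3(BJ)/def2-SVP, PBE0-D3(BJ)/def2-TZVP//B3LYP-D3(BJ)/def2-SVP raises the barrier, counted from the separated molecules, by 1.4 kcal/mol, both in electronic energy in the gas phase. Staying in the small basis, set against B3LYP-D3(BJ)/def2-SVP, ωB97X-D/def2-SVP//B3LYP-D3(BJ)/def2-SVP raises the barrier, counted from the separated molecules, by 4.6 kcal/mol, both in electronic energy in the gas phase.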